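`CC(=O)O[C:9]([CH:3]=[CH2:7])=[CH2:5].CCOC(=O)[C:2]#[CH:6]`

Bonds to make, none to break outright: C7-C6 and C5-C2 form in `CC(=O)O[C:9]([CH:3]=[CH2:7])=[CH2:5].CCOC(=O)[C:2]#[CH:6]>>CCOC(=O)[C:2]1=[CH:6][CH2:7][CH:3]=[C:9](OC(C)=O)[CH2:5]1`. The step drawn here, read from left to right, is a Diels-Alder reaction with an alkyne as the dienophile. Turning an acyl group about its bond to the alkyne carbon can give more than one saddle point, and only one of them is given here, so its barrier is not shown to be the lowest; in a check of twelve reactions of ester and ketone alkynes (b3lyp-d3bj with def2-svp, three starts each, one group turned) two or three were found, the next about as high as the lowest on ten.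

Notes on the partners. The diene is `[CH2:7]=[CH:3][C:9](=[CH2:5])OC(C)=O`, a four-carbon chain running C5, C9, C3, C7, with methylene carbons at both ends. C9 is an inner carbon of that chain and carries an acetoxy group through its oxygen; C3, the other inner carbon, bears one hydrogen. The dienophile is `[CH:6]#[C:2]C(=O)OCC`, ethyl propiolate. Its triple bond joins C2, which carries the ethyl ester group, to C6, the terminal carbon with one hydrogen.

Now the pairing, straight from the labels: methylene carbon C7 bonds to the hydrogen-bearing alkyne carbon C6, and methylene carbon C5 bonds to the ester-bearing carbon C2. Inside the diene, C7-C3 drops to a single bond, C9-C5 drops to a single bond, and C3-C9 rises to a double bond. In the alkyne, C6-C2 changes from triple to double.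

New in `CCOC(=O)[C:2]1=[CH:6][CH2:7][CH:3]=[C:9](OC(C)=O)[CH2:5]1` is a six-membered all-carbon ring with two double bonds, facing each other across the ring, and methylene carbons C5 and C7 between them. In it C2 bears the ester group, C9 the acetoxy group, C6 and C3 one hydrogen each.

Harmonic frequencies, geometries and energies all come from B3LYP-D3(BJ)/def2-SVP, gas phase; both barriers are heights above the separated molecules; throughout this class two molecules meet at the saddle point. A barrier with zero-point energy is the electronic barrier plus the change in the energy that vibrations retain at absolute zero. The electronic barrier of this step, 11.6 kcal/mol, becomes 12.7 kcal/mol with zero-point energy: the correction amounts to +1.1 kcal/mol. +1.1 kcal/mol is the median correction over 377 of the class's steps, and +0.8 kcal/mol to +1.5 kcal/mol holds four in five of them; the step told here lies inside that range. The class's lesson for a further step: electronic barrier plus 1.1 kcal/mol for the barrier with zero-point energy; a margin of 0.4 kcal/mol covered at least four in five counted steps. On this step the rule predicts 12.7 kcal/mol, the calculation finds 12.7 kcal/mol, 0.0 kcal/mol away, inside the margin.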